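Look first at what sits on the reacting atoms. In the ylide `C/[N+:9]([CH2-:4])=[CH:2]\C#N` the nitrogen N9 carries a methyl group and stands between two carbons: C4 is a bare methylene end with the formal negative charge, and C2 bears a cyano group. In the alkene `C/[CH:6]=[CH:7]/[N+](=O)[O-]` C6 bears a methyl group and C7 the nitro group. Which bonds must be made? C2-C7 forms and C4-C6 forms, and the drawn product `C[C@@H]1CN(C)[C@@H](C#N)[C@H]1[N+](=O)[O-]` is a five-membered ring in which the cyano and nitro groups stand on neighbouring carbons. The transition state is the endo one.

How high would you put the climb with no computer at hand? The forecaster reasoned that an ylide with a methyl group on nitrogen is a very reactive dipole. It reasoned that a nitroalkene is among the most activated partners for it, so the barrier should lie below what cycloadditions commonly need. For the reaction energy, the forecaster argued that two sigma bonds are bought with one pi bond and the delocalisation of the dipole, so the step should release a good deal of energy. It thought that the stabilised ylide and the ring of the product would take some of that back.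

Now you need a convention: what follows is electronic energy at ωB97M-V/def2-TZVP on geometries from B3LYP-D3(BJ)/def2-SVP in the gas phase wherever nothing else is named, with each barrier counted from the separated molecules. With that fixed, the saddle point has a barrier in electronic energy above the separated molecules at ωB97M-V/def2-TZVP//B3LYP-D3(BJ)/def2-SVP in the gas phase that comes to -1.9 kcal/mol. On the climb, the blind forecast of 9.0 kcal/mol for the barrier in electronic energy above the separated molecules at ωB97M-V/def2-TZVP//B3LYP-D3(BJ)/def2-SVP in the gas phase was 10.9 kcal/mol too high. The product side comes with a -61.9 kcal/mol reaction energy in electronic energy between the separate, relaxed molecules of the two sides at ωB97M-V/def2-TZVP//B3LYP-D3(BJ)/def2-SVP in the gas phase. The blind forecast of -40.0 kcal/mol for the reaction energy in electronic energy between the separate, relaxed molecules of the two sides at ωB97M-V/def2-TZVP//B3LYP-D3(BJ)/def2-SVP in the gas phase was 21.9 kcal/mol too high.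

Is that one number the barrier? It is one of several for the same saddle point. Take the kinds of energy in turn. With vibrations at their lowest level counted in, going from electronic energy to electronic energy with zero-point energy at B3LYP-D3(BJ)/def2-SVP in the gas phase raises the barrier, counted from the separated molecules, by 1.8 kcal/mol. The enthalpy of activation is the enthalpy of the transition state minus that of the starting molecules, thermal energy included. For this step you find a barrier in enthalpy above the separated molecules at ωB97M-V/def2-TZVP//B3LYP-D3(BJ)/def2-SVP in the gas phase that comes to -0.8 kcal/mol. Next in line is a barrier in free energy (harmonic, 1 atm) above the separated molecules at ωB97M-V/def2-TZVP//B3LYP-D3(BJ)/def2-SVP in the gas phase that comes to 13.0 kcal/mol. Treat the low modes differently and you have a barrier in free energy (low modes after Grimme, 1 atm) above the separated molecules at ωB97M-V/def2-TZVP//B3LYP-D3(BJ)/def2-SVP in the gas phase that comes to 13.6 kcal/mol.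

What do other levels say on the same geometries? Side by side, on the geometries optimised at B3LYP-D3(BJ)/def2-SVP, the saddle point's and those of the minima on both sides, the barrier in electronic energy above the separated molecules in the gas phase comes to -6.8 kcal/mol at B3LYP-D3(BJ)/def2-SVP, -6.9 kcal/mol at B3LYP-D3(BJ)/6-31G(d), -4.6 kcal/mol at M06-2X/6-311+G(d,p) and -1.9 kcal/mol at ωB97M-V/def2-TZVP. Against the geometry's own level, in electronic energy in the gas phase, the change from B3LYP-D3(BJ)/def2-SVP to M06-2X/6-311+G(d,p)//B3LYP-D3(BJ)/def2-SVP raises the barrier, counted from the separated molecules, by 2.3 kcal/mol. Finally, go back to the harmonic free energy and change the standard state, which leaves a barrier in free energy (harmonic, 1 M) above the separated molecules at ωB97M-V/def2-TZVP//B3LYP-D3(BJ)/def2-SVP in the gas phase that comes to 11.1 kcal/mol.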